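The drawing `C[N-:9][N+:1]#[C:5]C#N.C1C[C:6](=[O:8])C1>>C[N:9]1[N:1]=[C:5](C#N)[O:8][C:6]12CCC2` carries a methyl group on N9, which bears the formal negative charge, and a cyano group on C5; N1 stands between them with the formal positive charge. The second molecule is a ketone in a four-membered ring, with C6 as its carbonyl carbon and O8 as its oxygen; C6 carries two ring methylene groups and nothing else. The step drawn here, read from left to right, is a 1,3-dipolar cycloaddition of a nitrile imine to a carbonyl group. Two bonds form, C5-O8 and N9-C6, and O8-C6 drops to a single bond. The link C5-N1 is drawn triple on the left and double on the right. The product holds a five-membered ring and a four-membered ring that share one carbon.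

How high is the barrier of this one saddle point? What number does it take in each kind of energy, and what number at each level of theory? How far does the step then carry the system?

In what follows, unless something else is named, barriers are counted from the separated molecules and given in electronic energy, in the gas phase, at ωB97M-V/def2-TZVP//B3LYP-D3(BJ)/def2-SVP. The calculation gives a 9.5 kcal/mol barrier in electronic energy above the separated molecules at ωB97M-V/def2-TZVP//B3LYP-D3(BJ)/def2-SVP in the gas phase. The next kind of energy brings a 10.7 kcal/mol barrier in electronic energy with zero-point energy above the separated molecules at ωB97M-V/def2-TZVP//B3LYP-D3(BJ)/def2-SVP in the gas phase. The enthalpy of activation is the difference in enthalpy between the saddle point and the separated molecules, with zero-point and thermal terms added to the electronic energy. Enthalpy then comes with a 10.0 kcal/mol barrier in enthalpy above the separated molecules at ωB97M-V/def2-TZVP//B3LYP-D3(BJ)/def2-SVP in the gas phase. Free energy brings a 23.9 kcal/mol barrier in free energy (harmonic, 1 atm) above the separated molecules at ωB97M-V/def2-TZVP//B3LYP-D3(BJ)/def2-SVP in the gas phase. The treatment of the low modes leads to a 23.7 kcal/mol barrier in free energy (low modes after Grimme, 1 atm) above the separated molecules at ωB97M-V/def2-TZVP//B3LYP-D3(BJ)/def2-SVP in the gas phase. The standard state is the last choice of this kind. One entry for it is a 22.0 kcal/mol barrier in free energy (harmonic, 1 M) above the separated molecules at ωB97M-V/def2-TZVP//B3LYP-D3(BJ)/def2-SVP in the gas phase. Its companion is a 21.8 kcal/mol barrier in free energy (low modes after Grimme, 1 M) above the separated molecules at ωB97M-V/def2-TZVP//B3LYP-D3(BJ)/def2-SVP in the gas phase.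

The geometries now stay fixed while the level of theory changes. With the saddle point and the minima on both sides kept as optimised at B3LYP-D3(BJ)/def2-SVP, the barrier in electronic energy above the separated molecules in the gas phase comes to 6.8 kcal/mol at B3LYP-D3(BJ)/def2-SVP, 12.8 kcal/mol at B3LYP/6-31G(d), 12.5 kcal/mol at M06-2X/def2-TZVP, 12.6 kcal/mol at ωB97X-D/def2-TZVP and 9.5 kcal/mol at ωB97M-V/def2-TZVP. Taking the level of the geometries as the reference, from B3LYP-D3(BJ)/def2-SVP to B3LYP/6-31G(d)//B3LYP-D3(BJ)/def2-SVP the barrier, counted from the separated molecules, rises by 6.0 kcal/mol; both barriers are in electronic energy in the gas phase. On the same reference, from B3LYP-D3(BJ)/def2-SVP to M06-2X/def2-TZVP//B3LYP-D3(BJ)/def2-SVP the barrier, counted from the separated molecules, rises by 5.7 kcal/mol; both barriers are in electronic energy in the gas phase. Likewise, from B3LYP-D3(BJ)/def2-SVP to ωB97X-D/def2-TZVP//B3LYP-D3(BJ)/def2-SVP the barrier, counted from the separated molecules, rises by 5.8 kcal/mol; both barriers are in electronic energy in the gas phase.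

What remains is where the step leads. The step has a -40.0 kcal/mol reaction energy in electronic energy between the minima at the two ends of the path at B3LYP-D3(BJ)/def2-SVP in the gas phase. The path also has a -48.9 kcal/mol reaction energy in electronic energy between the minima at the two ends of the path at ωB97M-V/def2-TZVP//B3LYP-D3(BJ)/def2-SVP in the gas phase.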